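`COC[C:2](=[C:7]=[O:3])[C:10](C)=[O:8].C[C:9]#[CH:1]`

Do O8-C9 and C7-C1 have to be made in `COC[C:2](=[C:7]=[O:3])[C:10](C)=[O:8].C[C:9]#[CH:1]>>COC[c:2]1[c:7](=[O:3])[cH:1][c:9](C)[o:8][c:10]1C`, and which bonds have to be broken?

The step drawn here, read from left to right, is a [4+2] cycloaddition of an alpha-oxoketene with an alkyne to a 4H-pyran-4-one.

Yes, two bonds form, O8-C9 and C7-C1, and no pair of bonded atoms comes apart entirely. What is lost is double and triple bonding: O8-C10 drops to a single bond, C2-C7 drops to a single bond, and the C9-C1 triple bond becomes a double bond. C10-C2 rises to a double bond.

Take the molecules on the left in turn. The alpha-oxoketene has double bonds from C2 to C7 and from C7 to O3. Its C2 also carries a methoxymethyl group and an acetyl group, whose carbonyl carbon is C10 and whose carbonyl oxygen is O8; a methyl group sits on C10. The alkyne is propyne: C9 bears a methyl group and C1 bears a hydrogen.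

The product is one molecule with a six-membered ring that contains one oxygen atom. The ring runs C2, C7, C1, C9, O8, C10 and back to C2. C7 is the ring's carbonyl carbon, with O3 as its oxygen. C2 holds the methoxymethyl group, C10 and C9 each hold a methyl group, and C1 holds a hydrogen.

By reaction energy is meant the difference between the separate, relaxed molecules of the two sides; the energies are electronic, in the gas phase; one set of geometries, optimised at B3LYP-D3(BJ)/def2-SVP, serves both levels. For this step the calculation gives a reaction energy of -64.9 kcal/mol at B3LYP-D3(BJ)/def2-SVP and of -56.3 kcal/mol at B3LYP-D3(BJ)/def2-TZVP: the reaction energy shifts by +8.6 kcal/mol. Over 277 counted steps of this class, shifts run from +7.0 kcal/mol to +8.8 kcal/mol in eight cases of ten, with a median of +7.7 kcal/mol; this step, one of those counted, lies inside that span. With a further step of this class in hand, the class's rule gives that step's reaction energy at B3LYP-D3(BJ)/def2-TZVP as the one at B3LYP-D3(BJ)/def2-SVP plus 7.7 kcal/mol, usually to within 1.1 kcal/mol, that span's farthest reach from its median; such a margin covers the move from one level to the other and says nothing of the error left at the second. For this step the rule yields -64.9 kcal/mol plus 7.7 kcal/mol, that is -57.2 kcal/mol; the value computed at B3LYP-D3(BJ)/def2-TZVP is -56.3 kcal/mol, a gap of 0.9 kcal/mol, inside the margin.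

How often such an estimate holds was counted on some computed cases of the class; for further cases it may hold less often.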